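Note to self: start with the groups on the reacting atoms, read from the drawing: `CC(C)C[C:9]#[N+:5][N-:4][C:6](C)=[O:1]>>CC(C)C[c:9]1[o:1][c:6](C)[n:4][n:5]1`. The step drawn here, read from left to right, is a ring closure of an N-acyl nitrile imine to a 1,3,4-oxadiazole.

The reactant `C[C:6](=[O:1])[N-:4][N+:5]#[C:9]CC(C)C` is an open chain. At one end, C9 carries an isobutyl group through that group's methylene carbon, and its other partner is N5, joined to it by a triple bond. At the other end, C6 carries a methyl group and is the carbonyl carbon of an acetyl group, with O1 as its oxygen. Between them stand two nitrogens. N5 carries the formal plus charge; N4 is joined by single bonds to N5 and to C6 and carries the formal minus charge. The molecule as a whole is neutral. Keep the order of the chain in mind: C9, N5, N4, C6, O1, five atoms, with C9 and O1 at its two ends.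

What has to change? C9-O1 forms, and this new bond joins the two ends of the chain. Nothing breaks as drawn; the other three bonds change their order. C9-N5 drops to a double bond, C6-O1 drops to a single bond, and N4-C6 rises to a double bond. Both formal charges are gone on the right-hand side, and no atom leaves: one molecule goes in, one comes out.

The product `C[c:6]1[n:4][n:5][c:9](CC(C)C)[o:1]1` has a five-membered ring, with one oxygen and two nitrogens among its atoms. In it, C9 holds O1, N5 and the isobutyl group, and C6 holds O1, N4 and the methyl group; N4 and N5 carry no group and no charge.

In this class one molecule passes through the saddle point; level, geometries and harmonic frequencies: B3LYP-D3(BJ)/def2-SVP, gas phase; both barriers count from the reactant at its lowest located minimum. The energy that vibrations keep at absolute zero, the zero-point energy, differs between starting point and saddle point: that difference is added. The barrier goes from 7.3 kcal/mol in electronic energy to 6.9 kcal/mol with zero-point energy: by -0.4 kcal/mol. 97 reactions of the class are counted: their median correction is -0.4 kcal/mol, and four of five run from -0.5 kcal/mol to -0.3 kcal/mol. A margin of 0.1 kcal/mol around the electronic barrier less 0.4 kcal/mol took in at least four in five of these reactions: keep it for a further reaction. 7.3 kcal/mol less 0.4 kcal/mol leaves 6.9 kcal/mol; computed: 6.9 kcal/mol; the gap, 0.0 kcal/mol, lies inside the margin.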